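`C=[N:2][C@H:3](C)[C@@H:8](N)[OH:9]`

The ring of atoms in which the bonds change has four members at the saddle point, N2, C3, O9 and C8, in this reaction: `C=[N:2][C@H:3](C)[C@@H:8](N)[OH:9]>>C=[N:2][C@@H:8](N)[C@H:3](C)[OH:9]`. What changes in this step is this: a carbon-nitrogen bond forms, a carbon-oxygen bond forms, a carbon-nitrogen bond breaks and a carbon-oxygen bond breaks; the class of this step holds steps that start from one molecule, taken from two public data sets and computed anew, that share one pattern of such changes with it. For the class it counts which bonds change and which of them share an atom, nothing else in the molecule; no member has more than 9 non-hydrogen atoms.

What is the reactant? It is an open chain in which C3 is bonded to C8. C3 bears a methyl group, a hydrogen and N2. N2 is an imine nitrogen, joined by a double bond to a methylene end. C8 bears an amino group, a hydrogen and the hydroxyl oxygen O9. Both carbons are drawn with a defined configuration, and each carries four different groups.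

Which bonds change between these atoms? C3-N2 breaks and C8-O9 breaks, while C8-N2 forms and C3-O9 forms.

What is new in the product, `C=[N:2][C@@H:8](N)[C@H:3](C)[OH:9]`? The new bond C8-N2 gives C8 two nitrogens, N2 and that of the amino group, and N2 now links C8 to the methylene end. The new bond C3-O9 puts the hydroxyl group on C3, which also bears the methyl group and a hydrogen.

In this class one molecule passes through the saddle point; its barriers here are measured from the minimum at the reactant end of the path, at B3LYP-D3(BJ)/def2-SVP, gas phase, on that level's own geometries and harmonic frequencies. A barrier with zero-point energy is the electronic barrier plus the change in the energy that vibrations retain at absolute zero. This step's barrier goes from 84.2 kcal/mol in electronic energy to 79.7 kcal/mol with zero-point energy: by -4.5 kcal/mol. Among 104 steps of this class the correction runs from -4.6 kcal/mol to -2.8 kcal/mol in four cases of five, with -4.0 kcal/mol as its median; the step told here lies inside that range. With 4.0 kcal/mol taken off, the electronic barrier met the barrier with zero-point energy within 1.2 kcal/mol in at least four of five counted steps; the same serves for a further step of the class. 84.2 kcal/mol less 4.0 kcal/mol leaves 80.2 kcal/mol; computed: 79.7 kcal/mol; the gap, 0.5 kcal/mol, lies inside the margin.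

How often such an estimate holds was counted on some computed cases of the class; for further cases it may hold less often.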